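`CC(C)(C)/[C:2](=[CH:6]/[CH-:1][N+:7](C)=[CH2:9])[CH3:5]`

Look at the two bonds that have to change, H5-C9 to be made and H5-C5 to be broken, in the step as drawn: `CC(C)(C)/[C:2](=[CH:6]/[CH-:1][N+:7](C)=[CH2:9])[CH3:5]>>CC(C)(C)[C:2](/[CH:6]=[CH:1]\[N:7](C)[CH3:9])=[CH2:5]`. The step drawn here, read from left to right, is a [1,6] shift of hydrogen from a methyl group, cis to the dipole on the far carbon of the vinyl group, to the methylene end of a vinyl azomethine ylide, giving an N-methyl-1-aminodiene.

What do you have on the left? One molecule, the vinyl azomethine ylide, with a formal negative charge on C1 and a formal positive charge on N7. N7 carries a double bond to C9, the methylene end, and a single bond to C1. C1 is joined by a single bond to C6, and C6 by a double bond to C2. C5 is the methyl carbon on C2 that holds H5, and it is drawn cis to C1 across the C2-C6 double bond. What else stands at the reacting atoms? C2 carries a tert-butyl group, and N7 carries a methyl group.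

And on the right? One molecule again, the aminodiene, with no formal charge on any atom. C9 is now a methyl group on N7, and C5 is a terminal methylene on C2.

What happens along the chain between C5 and C9? C5-C2 rises to a double bond, and C6-C1 rises to a double bond. C2-C6 drops to a single bond, and N7-C9 drops to a single bond. Across the C6-C1 double bond of the aminodiene, C2 and N7 are drawn cis.

Both reaction energies are differences between the reactant and the product, each at its lowest located minimum, product side less reactant side; a single level serves throughout, B3LYP-D3(BJ)/def2-SVP in the gas phase, for geometries and harmonic frequencies too; in this class one molecule becomes another. The correction of this step is +0.8 kcal/mol: its reaction energy is -20.6 kcal/mol in electronic energy and -19.8 kcal/mol with zero-point energy. Every vibration keeps some energy even at absolute zero, its zero-point energy, and the correction is the change of that energy; as many molecules leave as entered, and what changes is how stiff the vibrations are. Taking every class together, over 17,607 computed steps in which one molecule becomes another, none larger than 26 non-hydrogen atoms, the corrections centre on a median of 0.0 kcal/mol, with four in five between -0.9 kcal/mol and +1.9 kcal/mol; a step of an unknown class can go by the rule by the count of molecules: its electronic reaction energy alone, with a margin of 1.9 kcal/mol. Among 127 counted steps of this class the median correction is +1.0 kcal/mol; +0.6 kcal/mol to +1.6 kcal/mol holds four in five; this step lies inside that range. To estimate the reaction energy with zero-point energy of a further step of this class, add 1.0 kcal/mol to its electronic reaction energy and allow a margin of 0.6 kcal/mol (how far that range reaches from its median: at least four in five of the counted steps stay within that margin); a margin here is on the correction alone, not on the reaction energy's own accuracy; this class's margin exceeds half of its median correction (0.6 kcal/mol against 1.0 kcal/mol): four in five counted steps are corrected the same way, by anything from +0.6 kcal/mol to +1.6 kcal/mol, so the class's rule gives the sign rather than the amount. Worked on this step, the rule by the count of molecules keeps -20.6 kcal/mol; the calculation has -19.8 kcal/mol; the two lie 0.8 kcal/mol apart, inside the count's margin of 1.9 kcal/mol. By the class's median, -20.6 kcal/mol plus 1.0 kcal/mol, the estimate for this step is -19.6 kcal/mol: a gap of 0.2 kcal/mol to the computed -19.8 kcal/mol, inside the class's margin of 0.6 kcal/mol; the nearer estimate is the class's.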